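For the step `C[C@H]1C[C@H:6]1[C:8]#[N:2]>>C[C@H]1C[C@H:6]1[N+:2]#[C-:8]`, what separates its barrier in two kinds of calculation, and what allowance does a next step of its class call for? A carbon-nitrogen bond forms and a carbon-carbon bond breaks: this step and the other members of its class, steps that start from one molecule, taken from two public data sets and computed anew, share this pattern of bonds. For the class it counts which bonds change and which of them share an atom, nothing else in the molecule; no member has more than 10 non-hydrogen atoms.

As drawn, the cyano group sits on C6, and a methyl group sits on a ring carbon directly bonded to C6. The reactant is a substituted cyclopropane, a ring of three carbons. C6 carries one hydrogen and the cyano carbon C8, and its two ring bonds run to the carbon with the methyl group and to the methylene carbon of the ring. C8 has two partners: C6 through a single bond and N2 through a triple bond. N2 is the terminal atom of the chain, bonded to C8 alone, and the reactant has no formal charges. Two bonds change, and both of them end at C6: C6-C8 breaks and C6-N2 forms. The product is an isocyanide. Its new bond ties N2 to the ring at C6, N2 now bears a positive formal charge, and C8, now the terminal atom and bonded to N2 alone, bears a negative formal charge.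

The geometries come from B3LYP-D3(BJ)/def2-SVP; the barriers, electronic energies in the gas phase, count from the minimum at the reactant end of the path. From B3LYP/def2-SVP to B3LYP-D3(BJ)/def2-SVP this step's barrier goes from 65.6 kcal/mol to 65.2 kcal/mol: by -0.4 kcal/mol. In its class, 297 steps computed alike, the same change comes to -0.3 kcal/mol in the median and to between -1.0 kcal/mol and +0.4 kcal/mol in eight of ten: this step lies inside that span. A small median move, -0.3 kcal/mol: the allowance is what to mind; the barrier at B3LYP-D3(BJ)/def2-SVP of a next step computed alike is estimated by its barrier at B3LYP/def2-SVP with the class's median added, give or take 0.7 kcal/mol: of the steps counted, eight of ten or more bear that out. With nothing added this step's barriers at B3LYP/def2-SVP and at B3LYP-D3(BJ)/def2-SVP lie 0.4 kcal/mol apart; the sum with the median, 65.3 kcal/mol, is 0.1 kcal/mol off, within the allowance. This step is itself among the 297 steps counted.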